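The reaction as drawn is `CC(=O)/[CH:2]=[CH:4]/[CH:1]=[CH2:7].c1coc(C[CH:8]=[O:6])n1>>CC(=O)[C@@H:2]1[CH:4]=[CH:1][CH2:7][C@H:8](Cc2ncco2)[O:6]1`. C2 carries the acetyl group, and C7 is the methylene end of the chain C2, C4, C1, C7. C8 is the aldehyde carbon with O6 as its oxygen, and a methylene joins C8 to a five-membered ring holding oxygen and nitrogen. The step drawn here, read from left to right, is a hetero-Diels-Alder reaction of a diene with a heterodienophile. Two bonds form, C7-C8 and C2-O6, and they close a six-membered ring. C1-C4 rises to a double bond, while C7-C1, C4-C2 and C8-O6 drop to single bonds. The transition state is endo and s-cis, the oxygen of the non-reacting carbonyl group on C2 lying on the same side of its bond to C2 as the double bond C4-C2.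

From the structures one would expect an aldehyde to be a weak two-atom partner. The forecaster reasoned that the acetyl group leaves the two partners without complementary polarity, and it expected a barrier above that of an all-carbon counterpart. The forecaster reasoned that two pi bonds give way to two sigma bonds, one of them a strong carbon-oxygen single bond. It thought the lost conjugation between diene and ketone would temper the exothermic result.

Unless something else is named, barriers are counted from the separated molecules and given in electronic energy, in the gas phase, at ωB97M-V/def2-TZVP//B3LYP-D3(BJ)/def2-SVP. The calculation arrives at a barrier of 22.3 kcal/mol at ωB97M-V/def2-TZVP//B3LYP-D3(BJ)/def2-SVP in the gas phase, in electronic energy, above the separated molecules. The blind forecast of 27.0 kcal/mol for the barrier in electronic energy above the separated molecules at ωB97M-V/def2-TZVP//B3LYP-D3(BJ)/def2-SVP in the gas phase was 4.7 kcal/mol too high.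

The same saddle point can be quoted in other kinds of energy. The first correction brings a barrier of 24.7 kcal/mol at ωB97M-V/def2-TZVP//B3LYP-D3(BJ)/def2-SVP in the gas phase, in electronic energy with zero-point energy, above the separated molecules. Thermal terms then give a barrier of 23.5 kcal/mol at ωB97M-V/def2-TZVP//B3LYP-D3(BJ)/def2-SVP in the gas phase, in enthalpy, above the separated molecules. Passing to free energy yields a barrier of 39.6 kcal/mol at ωB97M-V/def2-TZVP//B3LYP-D3(BJ)/def2-SVP in the gas phase, in free energy (harmonic, 1 atm), above the separated molecules. A change of standard state gives a barrier of 37.7 kcal/mol at ωB97M-V/def2-TZVP//B3LYP-D3(BJ)/def2-SVP in the gas phase, in free energy (harmonic, 1 M), above the separated molecules. The treatment of low modes after Grimme gives each vibration an entropy between that of a harmonic oscillator and that of a free rotor, closer to the rotor the softer the vibration, while zero-point energy and enthalpy stay harmonic. So treated, the step has a barrier of 39.9 kcal/mol at ωB97M-V/def2-TZVP//B3LYP-D3(BJ)/def2-SVP in the gas phase, in free energy (low modes after Grimme, 1 atm), above the separated molecules. The other standard state gives a barrier of 38.1 kcal/mol at ωB97M-V/def2-TZVP//B3LYP-D3(BJ)/def2-SVP in the gas phase, in free energy (low modes after Grimme, 1 M), above the separated molecules.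

The geometries can also be kept while the level of theory changes. Side by side, the barrier in electronic energy above the separated molecules in the gas phase, always with the saddle point and the minima on both sides as optimised at B3LYP-D3(BJ)/def2-SVP, comes to 15.7 kcal/mol at B3LYP-D3(BJ)/def2-SVP, 22.5 kcal/mol at M06-2X/def2-TZVP, 21.9 kcal/mol at ωB97X-D/6-311+G(d,p), 24.0 kcal/mol at ωB97X-D/def2-TZVP and 22.3 kcal/mol at ωB97M-V/def2-TZVP. Taken singly, with B3LYP-D3(BJ)/def2-SVP as the reference, M06-2X/def2-TZVP//B3LYP-D3(BJ)/def2-SVP gives a barrier, counted from the separated molecules, that is 6.8 kcal/mol higher, in electronic energy in the gas phase. In the same comparison, with B3LYP-D3(BJ)/def2-SVP as the reference, ωB97X-D/6-311+G(d,p)//B3LYP-D3(BJ)/def2-SVP gives a barrier, counted from the separated molecules, that is 6.2 kcal/mol higher, in electronic energy in the gas phase. Finally, with B3LYP-D3(BJ)/def2-SVP as the reference, ωB97X-D/def2-TZVP//B3LYP-D3(BJ)/def2-SVP gives a barrier, counted from the separated molecules, that is 8.3 kcal/mol higher, in electronic energy in the gas phase.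

Continuum solvent comes last. Going from the gas phase to a conductor-like polarizable continuum model of toluene at B3LYP-D3(BJ)/def2-SVP, in electronic energy, raises the barrier, counted from the separated molecules, by 2.2 kcal/mol, and going from the gas phase to the SMD (solvation model based on density) continuum model of toluene at B3LYP-D3(BJ)/def2-SVP, in electronic energy, raises the barrier, counted from the separated molecules, by 2.3 kcal/mol. For the other medium, going from the gas phase to a conductor-like polarizable continuum model of acetonitrile at B3LYP-D3(BJ)/def2-SVP, in electronic energy, raises the barrier, counted from the separated molecules, by 4.1 kcal/mol, and going from the gas phase to the SMD (solvation model based on density) continuum model of acetonitrile at B3LYP-D3(BJ)/def2-SVP, in electronic energy, raises the barrier, counted from the separated molecules, by 3.8 kcal/mol.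

What remains is where the step leads. The step shows a reaction energy of -18.3 kcal/mol at B3LYP-D3(BJ)/def2-SVP in the gas phase, in electronic energy, between the minima at the two ends of the path. It also has a reaction energy of -21.2 kcal/mol at ωB97M-V/def2-TZVP//B3LYP-D3(BJ)/def2-SVP in the gas phase, in electronic energy, between the minima at the two ends of the path. The two sides differ by a reaction energy of -28.5 kcal/mol at ωB97M-V/def2-TZVP//B3LYP-D3(BJ)/def2-SVP in the gas phase, in electronic energy, between the separate, relaxed molecules of the two sides. The blind forecast of -18.0 kcal/mol for the reaction energy in electronic energy between the separate, relaxed molecules of the two sides at ωB97M-V/def2-TZVP//B3LYP-D3(BJ)/def2-SVP in the gas phase was 10.5 kcal/mol too high.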